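In `CC(C)[C@@H]1[C@@H]([N+](=O)[O-])[C@H:4]2[C:2](=O)[O:3][C@@H:1]1[CH:8]=[CH:5]2>>O=[C:2]=[O:3].CC(C)[C@@H]1[C@@H]([N+](=O)[O-])[CH:4]=[CH:5][CH:8]=[CH:1]1`, a nitro group sits on the carbon next to C4 and an isopropyl group on the carbon next to C1, and these two substituted carbons are bonded to each other. C4 bears one hydrogen and is joined to the nitro-bearing carbon, to the carbonyl carbon C2 and to the alkene carbon C5. C1 bears one hydrogen and is joined to the isopropyl-bearing carbon, to the ester oxygen O3 and to the alkene carbon C8. The reactant is a cyclic ester: C2 carries a carbonyl oxygen and is bonded to O3, and this two-atom ester link spans C4 and C1. The alkene carbons C5 and C8 provide the other two-atom link between C4 and C1. In the reaction, C4-C2 breaks and C1-O3 breaks, which releases C2, O3 and the carbonyl oxygen as a molecule of carbon dioxide, in which O3-C2 rises to a double bond. In the remaining ring, C4-C5 rises to a double bond, C8-C1 rises to a double bond, and C5-C8 drops to a single bond. The organic product is a ring of six carbon atoms with two double bonds. Of this reaction's class 34 reactions are computed by us and summarised on a card (the numbers of one class's reactions, counted together); each is, as drawn, a retro-Diels-Alder loss of carbon dioxide from the bicyclic adduct of a 2-pyrone and an alkene; they all start from the adduct of 2-pyrone and an (E)-1,2-disubstituted alkene. A barrier counts from the minimum at the reactant end of the path; all energies are electronic, at ωB97M-V/def2-TZVP//B3LYP-D3(BJ)/def2-SVP in the gas phase. The card's median barrier is 39.5 kcal/mol, and eight of ten of its barriers lie between 38.1 kcal/mol and 40.4 kcal/mol. The card's test on itself: each member is left out in turn and given the median of the others; the mean absolute error is 0.8 kcal/mol, and 94% of the estimates lie within two kcal/mol. The other members' median gives this reaction 39.5 kcal/mol. The barrier that the calculation finds for this reaction is 38.2 kcal/mol. This barrier lies at the lower edge of the span in which eight of ten of the card's barriers lie, within 0.1 kcal/mol of that end. The estimate is 1.3 kcal/mol too high; this miss is larger than the card's mean error, 0.8 kcal/mol. At the saddle point, C4-C2 spans 1.77 Å to 1.81 Å over the card's middle eight tenths, is estimated at 1.78 Å and calculated at 1.80 Å; C1-O3 spans 2.15 Å to 2.21 Å over the card's middle eight tenths, is estimated at 2.18 Å and calculated at 2.16 Å.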